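`c1ccc(O[C:4](/[CH:3]=[CH:1]\[CH:7]=[CH2:2])=[CH2:8])cc1>>c1ccc(O[C:4]2=[CH:3][CH:1]=[CH:7][CH2:2][CH2:8]2)cc1`

`c1ccc([C:4](/[CH:3]=[CH:1]\[CH:7]=[CH2:2])=[CH2:8])nc1>>c1ccc([C:4]2=[CH:3][CH:1]=[CH:7][CH2:2][CH2:8]2)nc1`

Each of the two reactions drawn here, read from left to right, is a 6 pi electrocyclic ring closure.

The same skeleton reacts in the phenoxy member and in the 2-pyridyl member: an open chain of six carbons in the sequence C8, C4, C3, C1, C7, C2, a conjugated triene with double bonds C4-C8, C1-C3 and C2-C7. C8 and C2 are the two terminal methylene carbons, and C4 and C7 stand cis across the central C1-C3 double bond. Ring closure joins the chain ends: the new single bond C2-C8 forms, and no bond of the skeleton breaks. C4-C8, C1-C3 and C2-C7 each drop to a single bond. C3-C4 and C7-C1 each rise to a double bond. The one group that differs sits on C4. In the phenoxy member an oxygen links C4 to a benzene ring; in the 2-pyridyl member C4 is bonded directly to the ring carbon next to the nitrogen of a pyridine ring. C4 carries no forming bond itself, and it is the immediate neighbour of C8, an atom of the forming bond. Each product is a cyclohexadiene, a six-membered carbocycle with two conjugated double bonds, and it keeps the phenoxy or 2-pyridyl group on a ring carbon of the diene.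

Electronic energy and the gas phase hold for every barrier here; both members' barriers are counted from the reactant at its lowest located minimum; two barriers that lie 1.0 kcal/mol or less apart count as too close to call; the geometries come from B3LYP-D3(BJ)/def2-SVP for both levels. At M06-2X/def2-TZVP one finds a barrier of 29.5 kcal/mol for the phenoxy member and of 26.8 kcal/mol for the 2-pyridyl member; the gap is 2.7 kcal/mol, and the lower barrier is the 2-pyridyl member's. At ωB97M-V/def2-TZVP the calculation gives 29.3 kcal/mol for the phenoxy member and 27.0 kcal/mol for the 2-pyridyl member; the gap is 2.3 kcal/mol, and the lower barrier is the 2-pyridyl member's. Going from M06-2X/def2-TZVP to ωB97M-V/def2-TZVP, the barrier of the phenoxy member moves by -0.2 kcal/mol, that of the 2-pyridyl member by +0.2 kcal/mol; the gap, the 2-pyridyl member's barrier less the phenoxy member's, goes from -2.7 kcal/mol to -2.3 kcal/mol: a move of 0.4 kcal/mol. With 108 pairs of 88 reactions of this class counted, 0.2 kcal/mol is the median size of a barrier's move and 0.3 kcal/mol that of a gap's; eight of ten gaps move by 0.4 kcal/mol or less; 64 of the pairs have a gap that is called at M06-2X/def2-TZVP: at ωB97M-V/def2-TZVP the order is kept in 50 of these, turned round in none and too close to call in 14; this pair is one of those counted. Should a further pair of this class come up, the estimate of the gap at ωB97M-V/def2-TZVP is the gap at M06-2X/def2-TZVP, to within 0.4 kcal/mol in eight cases of ten; a barrier by itself moves by 0.2 kcal/mol in the median, no further than a gap (0.3 kcal/mol); none of these numbers says how accurate either level is. With 0.4 kcal/mol, the move of this pair's gap lies within the 0.4 kcal/mol that eight of ten keep; the pair's order holds: the 2-pyridyl member has the lower barrier at M06-2X/def2-TZVP and at ωB97M-V/def2-TZVP.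

How often such an estimate holds was counted on some computed cases of the class; for further cases it may hold less often.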